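`N/[N:5]=[C:7](\N)[CH2:3][CH:1]=O`

I start with what both reactions share. Each chain runs from a formyl carbon, C1, through a methylene carbon, C3, to an amidine-type carbon, C7, which carries an amino group and is doubly bonded to N5. In each, the formyl group moves from carbon to nitrogen. C1-N5 forms. C3-C1 breaks. As drawn, C3-C7 rises to a double bond and C7-N5 drops to a single bond. The reacting atoms close a ring of four atoms at the transition state. The amino case written out is `N/[N:5]=[C:7](\N)[CH2:3][CH:1]=O>>N[N:5]([CH:1]=O)[C:7](N)=[CH2:3]`.

Now the one change. The amino member `N/[N:5]=[C:7](\N)[CH2:3][CH:1]=O` carries an amino group on N5. The hydroxy member `N/C(CC=O)=N\O` carries a hydroxy group there. I note where that sits: directly on the atom that takes up the new bond.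

What is open? How high is each barrier? How far has each bond come at the saddle point? What charge sits on N5? Where does each step end?

I need an energy convention: unless something else is named, an energy here is an electronic energy at ωB97M-V/def2-TZVP on geometries from B3LYP-D3(BJ)/def2-SVP in the gas phase, and a barrier is counted from the minimum at the reactant end of the path. With that fixed, from the amino member to the hydroxy member the barrier in electronic energy above the minimum at the reactant end of the path at ωB97M-V/def2-TZVP//B3LYP-D3(BJ)/def2-SVP in the gas phase goes up by 8.1 kcal/mol, from 36.5 kcal/mol to 44.6 kcal/mol.

Next I look at the two transition states. One note on the terms: the charges are IAO charges and the bond orders are of Wiberg's kind, in the IAO basis, at B3LYP-D3(BJ)/def2-SVP. The varied group stands on N5. I ask about C1-N5 and then about C3-C1. For one of the pair, at the transition state of the amino member, C3-C1 is less advanced than C1-N5. For its partner, C1-N5 is further along than C3-C1 at the transition state of the hydroxy member. As for the place on the path, the transition state is central in both members.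

Then the atom that bears the group. On that point the computed populations say that the charge on N5 at the transition state of the hydroxy member, 0.01 e, is more positive than that at the transition state of the amino member, -0.09 e. I go through the remaining descriptors in one pass: the two members are about the same in the mean share of their change in bond order that the two forming and breaking bonds have made, the charge on C1, the charge on C3 and the synchronicity, all at the transition state.

Where does each step end? Here the reaction energy in electronic energy between the minima at the two ends of the path at ωB97M-V/def2-TZVP//B3LYP-D3(BJ)/def2-SVP in the gas phase for the hydroxy member, 5.8 kcal/mol, is higher than that for the amino member, -1.3 kcal/mol.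

One check remains, the barriers at the level of the geometries themselves. The optimised structures yield a barrier of 34.3 kcal/mol in electronic energy above the minimum at the reactant end of the path at B3LYP-D3(BJ)/def2-SVP in the gas phase for the amino member. The other saddle point comes with a barrier of 42.2 kcal/mol in electronic energy above the minimum at the reactant end of the path at B3LYP-D3(BJ)/def2-SVP in the gas phase for the hydroxy member.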